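A: The forecaster's first thought came on seeing this step: `O=[C:5]([CH2:9]C1CCCC1)[N-:1][Br:7]>>O=[C:5]=[N:1][CH2:9]C1CCCC1.[Br-:7]`. As drawn, from left to right, this step is a Hofmann rearrangement of an N-haloamide anion to an isocyanate and a halide ion.

B: Read me the structure before the thought. What is attached to what?

A: In the anion, C5 carries the oxygen, C9 and N1. N1 carries Br7 and the formal negative charge. The five-membered ring hangs on the methylene end.

B: And which bonds must change?

A: C9-C5 breaks, N1-Br7 breaks and C9-N1 forms. C5-N1 gains double-bond character on the way to the isocyanate.

B: So what was that first thought?

A: The forecaster thought that all three bond changes would occur in one concerted event. It pictured C9 bridging between C5 and N1 at the transition state.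

B: What should such an event cost?

A: The forecaster judged a primary alkyl carbon to be a modest migrator. It reasoned that this carbon would stabilise the partial positive character on the bridge less well than an aryl or tertiary group would. The forecaster expected a barrier above that of an aryl migrator. It argued that the good bromide leaving group and the push of the nitrogen lone pair would keep the barrier accessible.

B: And the shape of the saddle point?

A: The forecaster expected C9-C5 to be stretched but unbroken, in the range of a bridging alkyl group. It expected N1-Br7 to be elongated well beyond its normal length. It reasoned that the leaving group would have to be partly gone for the nitrogen to accept the migrating carbon. The forecaster concluded that bond breaking and forming would both be partly advanced and that the transition state would be central.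

B: Now the calculation. How high is the climb?

A: For the convention, barriers are counted from the minimum at the reactant end of the path; unless something else is named they are given in electronic energy, in a conductor-like polarizable continuum model of water, at ωB97M-V/def2-TZVP//B3LYP-D3(BJ)/ma-def2-SVP (with p functions on hydrogen); the geometries were optimised in that medium too. The calculation gives a barrier of 18.1 kcal/mol in electronic energy above the minimum at the reactant end of the path at ωB97M-V/def2-TZVP//B3LYP-D3(BJ)/ma-def2-SVP (with p functions on hydrogen) in a conductor-like polarizable continuum model of water. The blind forecast of 19.0 kcal/mol for the barrier in electronic energy above the minimum at the reactant end of the path at ωB97M-V/def2-TZVP//B3LYP-D3(BJ)/ma-def2-SVP (with p functions on hydrogen) in a conductor-like polarizable continuum model of water lies 0.9 kcal/mol over the calculated value and counts as a hit.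

B: And the balance of the whole step?

A: Here the computed value is a reaction energy in electronic energy between the minima at the two ends of the path at ωB97M-V/def2-TZVP//B3LYP-D3(BJ)/ma-def2-SVP (with p functions on hydrogen) in a conductor-like polarizable continuum model of water that comes to -41.1 kcal/mol.

B: What kind of saddle point is it?

A: The optimised structure has a single imaginary frequency of 464i cm-1. The path runs in one stage. C9-N1 makes up 25% of the stretching of the three forming and breaking bonds in the imaginary mode, C9-C5 makes up 34% of the stretching of the three forming and breaking bonds in the imaginary mode, and N1-Br7 makes up 41% of the stretching of the three forming and breaking bonds in the imaginary mode.

B: Take the bond to the migrating carbon. What are its lengths?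

A: The structures give a C9-C5 distance of 1.54 Å at the reactant end of the path and a C9-C5 distance of 1.73 Å at the transition state. The forecast of 1.95 Å for C9-C5 is 0.22 Å longer than the calculated value.

B: Next, the bond to bromine.

A: For that bond the optimised geometries have an N1-Br7 distance of 1.97 Å at the reactant end of the path and an N1-Br7 distance of 2.62 Å at the transition state. The forecast of 2.45 Å for N1-Br7 is 0.17 Å shorter than the calculated value.

B: And the link from the migrating carbon to nitrogen?

A: There the geometries show a C9-N1 distance of 2.08 Å and a C9-N1 distance of 1.44 Å at the product end of the path.

B: Where does the electron density go? How far has each bond come?

A: To answer that, note that by bond order is meant the Wiberg bond order in the IAO basis, by charge the IAO charge, at B3LYP-D3(BJ)/ma-def2-SVP (with p functions on hydrogen). The departing halogen shows a charge of -0.12 e on Br7 at the reactant end of the path and a charge of -0.74 e on Br7 at the transition state. The nitrogen shows a charge of -0.58 e on N1 at the reactant end of the path and a charge of -0.35 e on N1 at the transition state.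

B: Now the bond orders at the saddle point.

A: The bond order of N1-Br7 at the transition state, 0.28, is smaller than that of C9-C5, 0.57. The link between the carbonyl carbon and nitrogen comes with a bond order of 1.75 for C5-N1 at the transition state.

B: And the progress of each bond?

A: C9-N1 has covered 27% of the way to its product bond order, C9-C5 has covered 40% of the way to its product bond order, and N1-Br7 has covered 69% of the way to its product bond order. At the transition state, C9-N1 is less advanced than N1-Br7, and at the transition state, C9-C5 is less advanced than N1-Br7. The three forming and breaking bonds have made 45% of their change in bond order on average at the transition state. The calculation also has a synchronicity of 0.74 at the transition state.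

B: What of the overall look of the saddle point?

A: The blind forecast that the transition state would be central holds: this is a central transition state.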